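`C[C:7](C)=[N+:1](C1CC1)[BH3-:6]>>C[CH:7](C)[N:1](C1CC1)[BH2:6]`

`C[C:7](C)=[N+:1](C1CCCC1)[BH3-:6]>>C[CH:7](C)[N:1](C1CCCC1)[BH2:6]`

As drawn, from left to right, either reaction is a hydride shift from boron to carbon in the Lewis adduct of a borane and an imine.

One thing differs between the two drawings: the cyclopropyl member has a three-membered carbon ring on N1, and the cyclopentyl member has a five-membered carbon ring in that place. Everything else is common to both. Each reactant is a neutral adduct with two formal charges, plus on N1 and minus on boron B6. B6 carries three hydrogens, one of them named H6, and is bonded to N1. N1 is double-bonded to C7, and C7 bears two methyl groups. N1 therefore has three neighbours: B6, C7 and one carbon of the ring.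

In both reactions H6 ends up on C7: the B6-H6 bond breaks and the H6-C7 bond forms. C7-N1 drops to a single bond. The ring sits directly on N1, and N1 is bonded to both C7 and B6, the two atoms between which H6 shifts. N1 keeps its three neighbours, and its bond to the ring is drawn alike on both sides.

Each product carries no formal charges. C7 now holds the former H6 and the two methyl groups, which makes an isopropyl group on N1, and B6 keeps two hydrogens.

At 1.0 kcal/mol or less a gap counts as too close to call; one set of geometries, from B3LYP-D3(BJ)/def2-SVP, serves both kinds of energy, and the harmonic frequencies come from there too; for either member a barrier is the height above the reactant at its lowest located minimum; the level and the medium stay the same throughout: B3LYP-D3(BJ)/def2-SVP, in the gas phase; 298.15 K and 1 atm, ideal gas, are the conditions of the free energies.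

In electronic energy, the cyclopropyl member has a barrier of 25.4 kcal/mol and the cyclopentyl member one of 26.9 kcal/mol, a gap of 1.5 kcal/mol with the cyclopropyl member as the lower.

The cyclopropyl member comes to a barrier of 24.9 kcal/mol in free energy, the cyclopentyl member to one of 26.2 kcal/mol: the two lie 1.3 kcal/mol apart, and the cyclopropyl member has the lower barrier.

The barriers move by -0.5 kcal/mol for the cyclopropyl member and by -0.7 kcal/mol for the cyclopentyl member between electronic energy and free energy; the gap between the two, counted as the cyclopentyl member's barrier less the cyclopropyl member's, changes from +1.5 kcal/mol to +1.3 kcal/mol, by 0.2 kcal/mol.

Across 115 counted pairs of 80 reactions in this class, by size, the median move is 0.7 kcal/mol for a barrier and 0.6 kcal/mol for a gap, and eight gaps of ten move by 1.3 kcal/mol or less; where the gap is called in electronic energy, in 75 pairs, the order holds in free energy in 66, turns in none and is too close to call in 9; this pair is one of those counted.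

As for a further pair of this class, the estimate of the gap in free energy is the gap in electronic energy, to within 1.3 kcal/mol in eight cases of ten; a barrier by itself moves by 0.7 kcal/mol in the median, more than a gap (0.6 kcal/mol) but less than twice as far; these numbers leave aside how near the harmonic treatment comes to the truth.

This pair's own move of the gap, 0.2 kcal/mol, lies within the 1.3 kcal/mol of eight in ten; the order of the two holds, with the cyclopropyl member the lower in electronic energy as in free energy.

How often such an estimate holds was counted on some computed cases of the class; for further cases it may hold less often.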